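`C[N:5]=[N+:4]=[N-:7].CCC(=O)/[CH:8]=[CH:9]\C>>CCC(=O)[C@H:8]1[N:5](C)[N:4]=[N:7][C@H:9]1C`

`C[N:5]=[N+:4]=[N-:7].C/[CH:9]=[CH:8]\[N+](=O)[O-]>>C[N:5]1[N:4]=[N:7][C@@H:9](C)[C@H:8]1[N+](=O)[O-]`

The two reactions drawn here belong to one class: read from left to right, each is a 1,3-dipolar cycloaddition of an azide to an alkene.

The propanoyl member and the nitro member start from the same azide, methyl azide: a chain of three nitrogens, N5, N4 and N7, with the methyl group on N5 at one end and N7 bare at the other. Both also have the same alkene core: a carbon-carbon double bond, C8-C9, with a methyl group on C9 and one hydrogen on each of the two carbons. In both members, two new bonds form, N5-C8 and N7-C9, so the two end nitrogens of the azide each take one alkene carbon. C8-C9 drops to a single bond, N5-N4 drops to a single bond, and as drawn no bond breaks outright. The one group that is changed sits on C8, an atom that gains a bond. In the propanoyl member, C8 carries a ketone carbonyl carbon with an ethyl group on it. In the nitro member, C8 carries the nitrogen of a nitro group, drawn with a positive charge on that nitrogen and a negative charge on one of its two oxygens. Each product is a five-membered ring of N5, N4, N7, C9 and C8, with N4 and N7 joined by a double bond, methyl groups on N5 and C9, and the changed group on C8.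

A barrier means, for both members, the height above the separated molecules; the energies at both levels rest on the geometries optimised at B3LYP-D3(BJ)/def2-SVP; the barriers are given in electronic energy, in the gas phase; two barriers that lie 1.0 kcal/mol or less apart count as too close to call.

The propanoyl member's barrier stands at 13.9 kcal/mol and the nitro member's at 11.6 kcal/mol at B3LYP-D3(BJ)/def2-SVP, a gap of 2.3 kcal/mol with the nitro member as the lower.

At ωB97M-V/def2-TZVP, the propanoyl member has a barrier of 19.1 kcal/mol and the nitro member one of 17.4 kcal/mol; the gap is 1.7 kcal/mol, and the lower barrier is the nitro member's.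

Going from B3LYP-D3(BJ)/def2-SVP to ωB97M-V/def2-TZVP, the barrier of the propanoyl member moves by +5.2 kcal/mol, that of the nitro member by +5.8 kcal/mol; the gap, the nitro member's barrier less the propanoyl member's, goes from -2.3 kcal/mol to -1.7 kcal/mol: a move of 0.6 kcal/mol.

Over 490 counted pairs, made of 505 reactions of this class, a single barrier moves by a median of 6.2 kcal/mol, the gap of a pair by a median of 0.4 kcal/mol, signs left aside; eight of ten gaps stay within 0.8 kcal/mol; among the 278 pairs with a called gap at B3LYP-D3(BJ)/def2-SVP the order is the same at ωB97M-V/def2-TZVP for 240, the other way round for none and too close to call for 38; this pair is among those counted.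

Where a further pair of the class comes in, carry the gap over from B3LYP-D3(BJ)/def2-SVP to ωB97M-V/def2-TZVP unchanged and allow 0.8 kcal/mol, which covers eight cases of ten; against a gap's 0.4 kcal/mol, a barrier's own median move is 6.2 kcal/mol: twice as much or more; the 0.8 kcal/mol comes from the spread of the gaps' moves and says nothing of the error of either level.

With 0.6 kcal/mol, the move of this pair's gap lies within the allowance of 0.8 kcal/mol; and the order stands: the lower barrier is the nitro member's at B3LYP-D3(BJ)/def2-SVP and at ωB97M-V/def2-TZVP.

How often such an estimate holds was counted on some computed cases of the class; for further cases it may hold less often.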